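`C/[N:1]=[C:4](C(F)F)/[CH:9]=[CH:2]\[O:3][SiH:7](C)C`

What has to happen to N1-Si7 and O3-Si7 in `C/[N:1]=[C:4](C(F)F)/[CH:9]=[CH:2]\[O:3][SiH:7](C)C>>C[N:1](/[C:4](C(F)F)=[CH:9]\[CH:2]=[O:3])[SiH:7](C)C`?

The step drawn here, read from left to right, is a 1,5-shift of a silyl group from oxygen to nitrogen.

What is the molecule on the left? It is an open chain that holds an imine and a silyl enol ether. N1 carries a methyl group and is double-bonded to C4. C4 carries a difluoromethyl group and is singly bonded to C9. C9 is double-bonded to C2, which carries one hydrogen and is singly bonded to O3. O3 carries the silyl group.

What makes up that silyl group? Its centre is Si7, which bears one hydrogen and two methyl groups.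

What is the molecule on the right? It is again an open chain, now with an aldehyde at C2 and an enamine at N1. The nitrogen has three single bonds, to its methyl group, to the silyl group and to C4, and O3 is the aldehyde oxygen.

Which bonds are new and which are gone? N1-Si7 forms and O3-Si7 breaks. N1-C4 drops to a single bond and C4-C9 rises to a double bond. C9-C2 drops to a single bond and C2-O3 rises to a double bond.

The comparison is of electronic energies in the gas phase; the two levels differ in how the energy is computed, not in the structures: the geometries are those of B3LYP-D3(BJ)/def2-SVP; by reaction energy is meant the difference between the reactant and the product, each at its lowest located minimum.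

For this step the calculation gives a reaction energy of -0.3 kcal/mol at B3LYP-D3(BJ)/def2-SVP and of 1.3 kcal/mol at B3LYP-D3(BJ)/def2-TZVP; the shift is +1.6 kcal/mol; the two levels give the reaction energy opposite signs.

For this class (38 counted steps), the same change of level shifts the reaction energy by +1.5 kcal/mol in the median, by +1.1 kcal/mol to +2.2 kcal/mol in eight of ten; this step is not among those counted; it lies inside that span.

For a further step in this class, the reaction energy at B3LYP-D3(BJ)/def2-TZVP is estimated as the one at B3LYP-D3(BJ)/def2-SVP plus 1.5 kcal/mol, allowing 0.7 kcal/mol, as far as that span reaches from the median; the margin tells how well the one level can stand in for the other in this class, not how accurate either is.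

Worked on this step, -0.3 kcal/mol plus 1.5 kcal/mol makes 1.2 kcal/mol, where B3LYP-D3(BJ)/def2-TZVP gives 1.3 kcal/mol, a gap of 0.1 kcal/mol, inside the margin; without the median shift the two values lie 1.6 kcal/mol apart.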